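`ON=C1C[NH:4][CH2:1]1`

Question: for the shift of H1 from C1 to N4 in `ON=C1CNC1`, how high is the barrier, how long are the two changing bonds at the transition state, and where along the way does that transition state lie?

The forecaster could see the two drawn structures, the two bonds that change, and the level and medium asked for. It could see no geometry, no energy and no frequency. The labelled reaction is `ON=C1C[NH:4][CH2:1]1>>ON=C1C[NH2+:4][CH-:1]1`. The reactant is a four-membered ring with one nitrogen, N4, and an oxime group on the ring carbon opposite to it. C1 is bonded both to N4 and to the oxime carbon. In the step C1-H1 breaks and N4-H1 forms, and the ring itself stays as drawn. The product `ON=C1[CH-:1][NH2+:4]C1` carries a formal negative charge on C1 and a formal positive charge on N4. C1, N4 and H1 are the three reacting atoms, so the transition state contains a ring of three atoms.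

The forecaster reasoned that H1 would have to bridge two directly bonded ring atoms at very acute angles. It expected poor orbital overlap in that arrangement, and it expected the absence of any helping base to make the barrier very high. Two features were thought to moderate this slightly. The forecaster argued that the charge developing on C1 could spread into the double bond of the neighbouring oxime group. The forecaster judged that the lone pair on N4 should be a reasonable acceptor for H1. Against this, the forecaster held that a product with separated charges and no surrounding medium should lie high in energy. The forecaster concluded that the transition state should therefore look like the product. It expected a substantially stretched bond from C1 to H1 and an already fairly short bond from N4 to H1, and it guessed that H1 would stand somewhat closer to nitrogen than to carbon.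

Now the calculation, geometry before energy. The reference values for the two bonds are C1-H1 at 1.10 Å at the reactant end of the path and N4-H1 at 1.03 Å at the product end of the path. The saddle point found by the calculation has lengths of 1.15 Å for N4-H1 and 1.39 Å for C1-H1 at the transition state. It carries a single imaginary frequency of 1554i cm-1, and of the stretching of the two forming and breaking bonds in the imaginary mode, C1-H1 makes up 66%. As for the course of the path, along the path the bonds change in one stage.

A word on definitions comes next: by bond order is meant the Wiberg bond order in the IAO basis, by charge the IAO charge, at B3LYP-D3(BJ)/def2-SVP. The calculation gives an N4-H1 bond order of 0.52 at the transition state and a C1-H1 bond order of 0.34. Averaged over both, on average the two forming and breaking bonds stand at 62% of their change in bond order. The charges describe the separation that the drawn product shows. At the start the calculation gives C1 with a charge of -0.16 e at the reactant end of the path and H1 with a charge of 0.14 e. At the saddle point it gives C1 with a charge of -0.35 e at the transition state and H1 with a charge of 0.31 e.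

For the energies a convention is needed: the level is M06-2X/def2-TZVP//B3LYP-D3(BJ)/def2-SVP in the gas phase and the energies are given in electronic energy, unless something else is named; a barrier is counted from the minimum at the reactant end of the path. The calculation gives a barrier of 69.9 kcal/mol in electronic energy above the minimum at the reactant end of the path at M06-2X/def2-TZVP//B3LYP-D3(BJ)/def2-SVP in the gas phase. The step as a whole has a reaction energy of 40.6 kcal/mol in electronic energy between the minima at the two ends of the path at M06-2X/def2-TZVP//B3LYP-D3(BJ)/def2-SVP in the gas phase. With the functional varied, on this one geometry the barrier in electronic energy above the minimum at the reactant end of the path in the gas phase comes to 68.9 kcal/mol at B3LYP-D3(BJ)/def2-SVP, 69.6 kcal/mol at ωB97M-V/def2-TZVP and 69.9 kcal/mol at M06-2X/def2-TZVP.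

The verdicts follow, item by item. On the forming bond, the blind forecast of 1.28 Å for N4-H1 at the transition state came out 0.13 Å too long, which counts as a hit. On the breaking bond, the forecast of 1.38 Å for C1-H1 came out 0.01 Å too short, which counts as a hit. On the place of the saddle point along the way, the blind forecast that the transition state would be late holds: the transition state is late. On the height, the blind forecast of 62.0 kcal/mol for the barrier in electronic energy above the minimum at the reactant end of the path at M06-2X/def2-TZVP//B3LYP-D3(BJ)/def2-SVP in the gas phase came out 7.9 kcal/mol too low.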